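`CC(=O)c1ccc([C@H:2]2[CH2:9][C:1](=O)[O:6]2)cc1`

Question: two lactones differ in the group on C2; what does that one difference do to the barrier of their breakdown and to the transition state?

Both reactions share the same reacting core, a four-membered lactone ring, in `CC(=O)c1ccc([C@H:2]2[CH2:9][C:1](=O)[O:6]2)cc1>>CC(=O)c1ccc([CH:2]=[CH2:9])cc1.O=[C:1]=[O:6]` for the 4-acetylphenyl member and in `O=[C:1]1[CH2:9][C@H:2](c2ccncc2)[O:6]1>>O=[C:1]=[O:6].c1cc([CH:2]=[CH2:9])ccn1` for the 4-pyridyl member. In each, C9-C1 breaks and C2-O6 breaks. C1 and O6 leave as carbon dioxide, and C2 and C9 stay behind as the vinyl group of the alkene.

The one change stands on C2, an atom that loses a bond. In the 4-acetylphenyl member C2 carries a benzene ring with an acetyl group opposite the point of attachment. In the 4-pyridyl member C2 carries a pyridine ring with its nitrogen opposite the point of attachment. The ring atom bonded to C2 is a carbon in both members, and C9, C1 and O6 carry the same atoms throughout.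

Three questions are open. How high is the barrier in each member? How long is C2-O6, the bond at the atom with the changed group, at the transition state? And what of C9-C1, the bond one atom away from C2?

As a convention, energies are given in electronic energy at ωB97M-V/def2-TZVP//B3LYP-D3(BJ)/def2-SVP in the gas phase, unless something else is named, and a barrier is counted from the reactant at its lowest located minimum. On the barrier itself, from the 4-pyridyl member to the 4-acetylphenyl member the barrier in electronic energy above the reactant at its lowest located minimum at ωB97M-V/def2-TZVP//B3LYP-D3(BJ)/def2-SVP in the gas phase goes down by 1.7 kcal/mol, from 42.0 kcal/mol to 40.3 kcal/mol.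

Now the transition states, beginning with the bond on C2. The optimised structures have C2-O6 measuring 2.20 Å at the transition state of the 4-pyridyl member and C2-O6 measuring 2.23 Å at the transition state of the 4-acetylphenyl member.

The next bond to ask about is C9-C1, and with it the progress of both breaking bonds. For that progress, the bond orders are of Wiberg's kind, in the IAO basis, at B3LYP-D3(BJ)/def2-SVP. Setting the two saddle points side by side, the two members are about the same in the C9-C1 distance, the mean share of their change in bond order that the two breaking bonds have made and the synchronicity, all at the transition state.

Which of the two breaking bonds has come further within each member? Here at the transition state of the 4-pyridyl member, C9-C1 is less advanced than C2-O6, and at the transition state of the 4-acetylphenyl member, C9-C1 is less advanced than C2-O6.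

Where on the path does the saddle point stand? In the calculation, the transition state is central in both members.

Where does the step end? For the products, carbon dioxide and the alkene in each case, the reaction energy in electronic energy between the separate, relaxed molecules of the two sides at ωB97M-V/def2-TZVP//B3LYP-D3(BJ)/def2-SVP in the gas phase for the 4-pyridyl member, -10.2 kcal/mol, and that for the 4-acetylphenyl member, -9.9 kcal/mol, are about the same.

Finally comes the pair of barriers from the geometry calculation: the barrier in electronic energy above the reactant at its lowest located minimum at B3LYP-D3(BJ)/def2-SVP in the gas phase for the 4-pyridyl member, 35.2 kcal/mol, is higher than that for the 4-acetylphenyl member, 33.3 kcal/mol.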